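We draw the hydrogen member on the board: `[CH:8]#[N+:6][CH2-:3].Fc1cc(F)cc(C[C:7]#[CH:5])c1>>Fc1cc(F)cc(C[C:7]2=[CH:5][CH2:3][N:6]=[CH:8]2)c1`. The methyl member has the same alkyne and this partner: `[CH2-:3][N+:6]#[C:8]C`. Look at C8: it carries a hydrogen in one member and a methyl group in the other. C8 is itself a reacting atom, and it gains a bond to C7. C7 carries the difluorobenzyl arm, and C5 at the other end of the alkyne carries a hydrogen. On the other side of N6 stands C3, a methylene end, and it gains a bond to C5. The product holds a five-membered ring.

The forecaster reasoned that a methyl group on C8 would push electron density toward the carbon-nitrogen-carbon unit and by itself favour the methyl member. The forecaster expected the same group to stabilise the separated molecule, and it reasoned that the methyl group and the benzyl arm would get in each other's way at the C8-C7 bond. The forecaster concluded that these two effects would outweigh the electronic gain, and that the hydrogen member would have the lower barrier by a margin that it also estimated.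

What follows is electronic energy at ωB97M-V/def2-TZVP on geometries from B3LYP-D3(BJ)/def2-SVP in the gas phase, with each barrier counted from the separated molecules, wherever nothing else is named. The blind forecast that the hydrogen member would have the lower barrier does not hold: the barrier in electronic energy above the separated molecules at ωB97M-V/def2-TZVP//B3LYP-D3(BJ)/def2-SVP in the gas phase for the methyl member, 5.5 kcal/mol, is lower than that for the hydrogen member, 7.7 kcal/mol. As to the size of the gap, the blind forecast of 1.5 kcal/mol for the gap by which the hydrogen member would lie below the other, both barriers taken in electronic energy above the separated molecules at ωB97M-V/def2-TZVP//B3LYP-D3(BJ)/def2-SVP in the gas phase, came out 3.7 kcal/mol too large. Read across the pair, the barrier in electronic energy above the separated molecules at ωB97M-V/def2-TZVP//B3LYP-D3(BJ)/def2-SVP in the gas phase of the methyl member lies 2.2 kcal/mol below that of the hydrogen member.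

Now we turn to the transition states, with one convention for them: the bond orders are of Wiberg's kind, in the IAO basis and the charges are IAO charges, at B3LYP-D3(BJ)/def2-SVP. The transition state is early in both members. The group we changed stands on C8. The bond to ask about is C8-C7, and then C3-C5. The two members are about the same in the share of its change in bond order that C8-C7 has made, the share of its change in bond order that C3-C5 has made, the charge on C7 and the charge on C5, all at the transition state. Each member has its own answer on the balance of the two bonds: at the transition state of the hydrogen member, C3-C5 and C8-C7 are about equally far along, and at the transition state of the methyl member, C3-C5 and C8-C7 are about equally far along.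

What differs sits at the two ends of the carbon-nitrogen-carbon unit. Turning to the atom that carries the change, the charge on C8 at the transition state of the hydrogen member, -0.13 e, is more negative than that at the transition state of the methyl member, 0.04 e. At the other end of the unit, the charge on C3 at the transition state of the hydrogen member, -0.22 e, is more positive than that at the transition state of the methyl member, -0.25 e.

Where does the step end? The reaction energy in electronic energy between the separate, relaxed molecules of the two sides at ωB97M-V/def2-TZVP//B3LYP-D3(BJ)/def2-SVP in the gas phase for the methyl member, -98.1 kcal/mol, is lower than that for the hydrogen member, -95.4 kcal/mol. On the board we also write that the barrier in electronic energy above the separated molecules at B3LYP-D3(BJ)/def2-SVP in the gas phase for the methyl member, 2.9 kcal/mol, is lower than that for the hydrogen member, 5.5 kcal/mol.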